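As drawn, the dipole `CC[C:7](C)=[N+:5]=[N-:4]` carries an ethyl and a methyl group on the diazo carbon C7, which is joined through N5 to the terminal nitrogen N4. Its partner `[CH2:3]=[CH:1]CC#N` is a terminal alkene: C3 is an unsubstituted methylene end, while C1 bears a methylene group that in turn holds the cyano group. The cyano group is thus one carbon removed from the reacting atoms. In the product `CC[C@@:7]1(C)[N:5]=[N:4][CH2:3][C@H:1]1CC#N` the bond C7-C1 forms and the bond N4-C3 forms, while C1-C3 and C7-N5 each drop to a single bond. The molecule that results holds a five-membered ring with two adjacent nitrogen atoms.

From these structures the forecaster reasoned that the cyano group would influence the alkene only inductively, since a methylene group separates the two. It reasoned that the alkene should behave almost like a plain terminal one. The forecaster expected the two alkyl groups on the diazo carbon to make the approach to the substituted alkene carbon costlier, so the barrier should lie above that of an alkene with a directly attached acceptor. For the reaction energy the forecaster argued that two pi bonds would be exchanged for two sigma bonds, and it thought that the energy-rich diazo unit should make ring formation release much energy.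

A convention comes before any number: what follows is electronic energy at ωB97M-V/def2-TZVP on geometries from B3LYP-D3(BJ)/def2-SVP in the gas phase wherever nothing else is named, with each barrier counted from the separated molecules. For the saddle point the calculation finds a 12.1 kcal/mol barrier in electronic energy above the separated molecules at ωB97M-V/def2-TZVP//B3LYP-D3(BJ)/def2-SVP in the gas phase. On the height of that saddle point, the blind forecast of 21.0 kcal/mol for the barrier in electronic energy above the separated molecules at ωB97M-V/def2-TZVP//B3LYP-D3(BJ)/def2-SVP in the gas phase was 8.9 kcal/mol too high. Across the whole step the two sides are linked by a reaction energy in electronic energy between the separate, relaxed molecules of the two sides at ωB97M-V/def2-TZVP//B3LYP-D3(BJ)/def2-SVP in the gas phase that comes to -41.6 kcal/mol. The blind forecast of -36.0 kcal/mol for the reaction energy in electronic energy between the separate, relaxed molecules of the two sides at ωB97M-V/def2-TZVP//B3LYP-D3(BJ)/def2-SVP in the gas phase was 5.6 kcal/mol too high.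

The same saddle point can be quoted in other kinds of energy. Zero-point energy comes in as follows: going from electronic energy to electronic energy with zero-point energy at B3LYP-D3(BJ)/def2-SVP in the gas phase raises the barrier, counted from the separated molecules, by 1.6 kcal/mol. For the enthalpy, going from electronic energy to enthalpy at B3LYP-D3(BJ)/def2-SVP in the gas phase moves the barrier, counted from the separated molecules, by 0.7 kcal/mol, which counts as about the same. The free energy is a different matter, and the computed value is a 27.3 kcal/mol barrier in free energy (harmonic, 1 atm) above the separated molecules at ωB97M-V/def2-TZVP//B3LYP-D3(BJ)/def2-SVP in the gas phase. In the treatment of low modes after Grimme, the entropy of each vibration is placed between that of a harmonic oscillator and that of a free rotor, closer to the rotor the softer the vibration, while zero-point energy and enthalpy remain harmonic. With this treatment one obtains a 27.6 kcal/mol barrier in free energy (low modes after Grimme, 1 atm) above the separated molecules at ωB97M-V/def2-TZVP//B3LYP-D3(BJ)/def2-SVP in the gas phase. Changing the standard state as well leads to a 25.7 kcal/mol barrier in free energy (low modes after Grimme, 1 M) above the separated molecules at ωB97M-V/def2-TZVP//B3LYP-D3(BJ)/def2-SVP in the gas phase.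

There remains the starting point of the count. The two partners form a complex ahead of the saddle point, and counting from it yields a 17.5 kcal/mol barrier in electronic energy above the complex of the two partners at ωB97M-V/def2-TZVP//B3LYP-D3(BJ)/def2-SVP in the gas phase.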